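`Clc1ccccc1[C:7]1=[CH:6][C@H:2]([B:9]2OCCO2)[CH:3]=[CH:4]1`

The bonds to be made and broken here are B9-C3 and B9-C2, and both stand in the reaction as drawn: `Clc1ccccc1[C:7]1=[CH:6][C@H:2]([B:9]2OCCO2)[CH:3]=[CH:4]1>>Clc1ccccc1[C:7]1=[CH:4][C@@H:3]([B:9]2OCCO2)[CH:2]=[CH:6]1`. The step drawn here, read from left to right, is a [1,5]-sigmatropic shift of a boryl group around a cyclopentadiene ring. The two sides of this step are mirror images of one molecule, which a drawing without stereo marks does not show: the step is degenerate.

The reactant `Clc1ccccc1[C:7]1=[CH:6][C@H:2]([B:9]2OCCO2)[CH:3]=[CH:4]1` carries its boron on a five-membered carbon ring made up of C2, C3, C4, C7 and C6. C2 is the one saturated ring carbon of the drawing: it bears a hydrogen and the boron atom B9, and its ring neighbours are C3 and C6. The ring's double bonds are C3-C4 and C7-C6. C3, C4 and C6 each bear one hydrogen. C7 bears a phenyl ring with a chlorine on the carbon beside the point of attachment. B9 belongs to a five-membered ring of its own, closed by two oxygen atoms and a two-carbon bridge, and C2 is its third neighbour.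

B9-C2 and B9-C3 share the boron atom, and C2 and C3 are directly bonded in the ring, so the boron has to reach the neighbouring ring carbon. As B9-C2 breaks and B9-C3 forms, C3-C4 drops to a single bond, C7-C6 drops to a single bond, C2-C6 rises to a double bond and C4-C7 rises to a double bond. The product `Clc1ccccc1[C:7]1=[CH:4][C@@H:3]([B:9]2OCCO2)[CH:2]=[CH:6]1` has C3 as its saturated ring carbon, bearing a hydrogen and B9, while C2 now bears hydrogen alone.

Counted from the reactant at its lowest located minimum: electronic energies, gas phase, geometries from B3LYP-D3(BJ)/def2-SVP throughout. -1.0 kcal/mol: by so much this step's barrier moves from B3LYP/def2-SVP, 14.3 kcal/mol, to B3LYP-D3(BJ)/def2-SVP, 13.3 kcal/mol. Its class, 92 steps computed alike, has a median of +0.1 kcal/mol for that change, with eight of ten from -0.9 kcal/mol to +0.8 kcal/mol: this step lies under the lower end of that span. A small median move, +0.1 kcal/mol: the allowance is what to mind; the barrier at B3LYP-D3(BJ)/def2-SVP of a next step computed alike is estimated by its barrier at B3LYP/def2-SVP with the class's median added, give or take 1.0 kcal/mol: in eight of ten cases or more a counted step stayed within the allowance. By themselves this step's two barriers differ by 1.0 kcal/mol; adding the median gives 14.4 kcal/mol and leaves 1.1 kcal/mol: outside the allowance; here the barrier at B3LYP/def2-SVP taken as it is lies nearer than the sum. This step is not among the 92 steps counted.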